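Which bonds change in `CC(C)(C)/[CH:8]=[CH:5]/[CH:3]=[CH:7]\[CH:9]=[C:1]=O>>CC(C)(C)[C@@H:8]1[CH:5]=[CH:3][CH:7]=[CH:9][C:1]1=O`, and what barrier does this step have? C8 carries a tert-butyl group and one hydrogen and stands at one end of an open carbon chain; C1 stands at the other end as the ketene carbon, doubly bonded to oxygen and to C9. The step drawn here, read from left to right, is a six-electron ring closure of a dienylketene to a cyclohexa-2,4-dienone. Between these two ends lie C5, C3, C7 and C9, each bearing one hydrogen. The reactant `CC(C)(C)/[CH:8]=[CH:5]/[CH:3]=[CH:7]\[CH:9]=[C:1]=O` has its double bonds at C5-C8, C7-C3 and C1-C9. In the step, C1-C8 forms and joins the two ends of the chain. C5-C8 drops to a single bond, C3-C5 rises to a double bond, C7-C3 drops to a single bond, C9-C7 rises to a double bond, and C1-C9 drops to a single bond. The product `CC(C)(C)[C@@H:8]1[CH:5]=[CH:3][CH:7]=[CH:9][C:1]1=O` has a new six-membered carbon ring. In it C8 bears the tert-butyl group, one hydrogen and the new bond to C1, and is a stereocentre; C1 is a carbonyl carbon bearing the oxygen. Barriers from the reactant at its lowest located minimum, in electronic energy, in the gas phase, on geometries optimised at B3LYP-D3(BJ)/def2-SVP. The barrier of this step: 14.7 kcal/mol at M06-2X/def2-TZVP; 14.1 kcal/mol at ωB97M-V/def2-TZVP; the move, -0.6 kcal/mol. For that change the class's median is -0.7 kcal/mol over 115 steps computed alike; eight of ten lie between -1.1 kcal/mol and -0.4 kcal/mol; this step lies inside that span. For a next step computed alike expect the barrier at ωB97M-V/def2-TZVP within 0.4 kcal/mol of its barrier at M06-2X/def2-TZVP plus the class's median: it held in eight of ten or more of these steps. On this step itself the barrier at M06-2X/def2-TZVP lies 0.6 kcal/mol from the one at ωB97M-V/def2-TZVP; the median added brings it to 14.0 kcal/mol, 0.1 kcal/mol away: within the allowance. This step is one of the 115 steps counted.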